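`CO[C:9](C)=[C:8]=O.CC(C)[CH:1]=[O:3]`

Let us start at the board with what has to change. C9-C1 forms, and C8-O3 forms. C9-C8 drops to a single bond, and C1-O3 drops to a single bond.

On the left stand two molecules. In `CO[C:9](C)=[C:8]=O`, C9 carries a methoxy group and a methyl group and is doubly bonded to C8, and C8 is doubly bonded to its own oxygen. In `CC(C)[CH:1]=[O:3]`, C1 carries an isopropyl group and a hydrogen and is doubly bonded to O3. On the right stands `CO[C@:9]1(C)[C:8](=O)[O:3][C@H:1]1C(C)C`. We read round it from C9 to C8, on to O3, on to C1 and back to C9: a four-membered ring, with C8 keeping its own oxygen as a carbonyl group.

Between those two sides lies a saddle point, and the calculation locates it, along with the minima on both sides, at B3LYP-D3(BJ)/def2-SVP. These geometries stay on the board for the rest of our discussion, and every other level we meet is a single point on them. We have three questions to put. How high is the saddle point? What reaction energy does the whole step carry? And how far do those numbers differ from level to level?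

Let us agree on the bookkeeping: barriers are counted from the separated molecules; unless something else is named they are given in electronic energy, in the gas phase, at B3LYP-D3(BJ)/def2-SVP. Our starting entry for the saddle point is a barrier in electronic energy above the separated molecules at B3LYP-D3(BJ)/def2-SVP in the gas phase that comes to 16.9 kcal/mol. For the whole step the calculation has a reaction energy of -41.3 kcal/mol in electronic energy between the separate, relaxed molecules of the two sides at B3LYP-D3(BJ)/def2-SVP in the gas phase.

Now we leave the structures alone and change the level. We take ωB97X-D/def2-SVP next. Its single points give a barrier in electronic energy above the separated molecules at ωB97X-D/def2-SVP//B3LYP-D3(BJ)/def2-SVP in the gas phase that comes to 20.3 kcal/mol. The step as a whole comes out with a reaction energy of -47.2 kcal/mol in electronic energy between the separate, relaxed molecules of the two sides at ωB97X-D/def2-SVP//B3LYP-D3(BJ)/def2-SVP in the gas phase. Set against B3LYP-D3(BJ)/def2-SVP, ωB97X-D/def2-SVP//B3LYP-D3(BJ)/def2-SVP raises the barrier, counted from the separated molecules, by 3.4 kcal/mol, both in electronic energy in the gas phase.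

Then we turn to ωB97M-V/def2-TZVP. On the same structures the calculation reaches a barrier in electronic energy above the separated molecules at ωB97M-V/def2-TZVP//B3LYP-D3(BJ)/def2-SVP in the gas phase that comes to 21.0 kcal/mol. Across the whole step we find a reaction energy of -43.2 kcal/mol in electronic energy between the separate, relaxed molecules of the two sides at ωB97M-V/def2-TZVP//B3LYP-D3(BJ)/def2-SVP in the gas phase. Set against B3LYP-D3(BJ)/def2-SVP, ωB97M-V/def2-TZVP//B3LYP-D3(BJ)/def2-SVP raises the barrier, counted from the separated molecules, by 4.1 kcal/mol, both in electronic energy in the gas phase.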